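I start by reading the groups off the drawing: `C[C:2]1=[CH:10][C@H:11]2[C:9](=O)[O:1][C@@H:4]1[CH:6]=[C:8]2c1ccco1>>C[c:2]1[cH:10][cH:11][c:8](-c2ccco2)[cH:6][cH:4]1.O=[C:9]=[O:1]`. C9 is a carbonyl carbon, bonded to O1 and to C11. O1 links C9 to C4. C4 carries a hydrogen and is bonded to C2 and C6. C2 carries the methyl group and is double bonded to C10. C8 carries the furyl group, is double bonded to C6 and is bonded to C11. C11 carries a hydrogen and is bonded to C10. The carbon ring has six members. C9 and O1 form a bridge from C11 to C4. Two bonds must break: C11-C9 and C4-O1. C9 and O1 leave as `O=C=O`. What remains is `Cc1ccc(-c2ccco2)cc1`, with the methyl group and the furyl group on a benzene ring.

As drawn, from left to right, this step is a retro-Diels-Alder loss of carbon dioxide from the bicyclic adduct of a 2-pyrone and an alkyne.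

Before any number, what would one expect? The forecaster reasoned that a new benzene ring and a stable small molecule would give a large driving force. It expected the transition state to be early for that reason. The forecaster judged the carbon-oxygen bond at C4 to be the weaker and more polarizable one, so C4-O1 should lengthen ahead of C11-C9. It expected a single stage with one transition state and no intermediate. The forecaster thought that this loss of a small molecule should be accessible at moderate temperature, and that the furyl group should trim the barrier a little.

Now I follow the path from the reactant end. What follows is electronic energy at B3LYP-D3(BJ)/def2-SVP in the gas phase wherever nothing else is named, with each barrier counted from the minimum at the reactant end of the path. The bond orders are of Wiberg's kind, in the IAO basis. C11-C9 and C4-O1 are my two bonds. I track them. 2% into the stretch of the path in which the bonds change, the electronic energy at B3LYP-D3(BJ)/def2-SVP in the gas phase stands at 4.3 kcal/mol above the minimum at the reactant end of the path; C11-C9 is 1.56 Å long (bond order 0.88), C4-O1 is 1.59 Å long (0.81).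

Where does the transition state lie? The transition state comes at 35% of the stretch of the path in which the bonds change.

How high is the barrier? The calculation gives a barrier of 19.2 kcal/mol in electronic energy above the minimum at the reactant end of the path at ωB97M-V/def2-TZVP//B3LYP-D3(BJ)/def2-SVP in the gas phase. The path itself carries a barrier of 14.1 kcal/mol in electronic energy above the minimum at the reactant end of the path at B3LYP-D3(BJ)/def2-SVP in the gas phase. The blind forecast of 27.0 kcal/mol for the barrier in electronic energy above the minimum at the reactant end of the path at B3LYP-D3(BJ)/def2-SVP in the gas phase lies 12.9 kcal/mol over the calculated value.

How far have the bonds come at that saddle point? The blind forecast that the transition state would be early holds: judged by how far the bond changes have come at the transition state, 38% on average (under 40% early, over 60% late), the transition state is early; the per cent of the stretch says where it lies on the way, which is another measure.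

Do the two bonds change together or one after the other? The blind forecast that C4-O1 would change before C11-C9 along the path holds: along the path C11-C9 lags behind C4-O1. C4-O1 is half changed at 34% of the stretch of the path in which the bonds change, and C11-C9 is half changed at 53% of that stretch.

How many stages does the path have? The blind forecast that the path would run in one stage holds: the path runs in one stage.

Back to C11-C9 and C4-O1. 100% into the stretch of the path in which the bonds change, the electronic energy at B3LYP-D3(BJ)/def2-SVP in the gas phase stands at 25.6 kcal/mol below the minimum at the reactant end of the path; C11-C9 is 2.37 Å long (bond order 0.08), C4-O1 is 2.42 Å long (0.02). The point at 100% of that stretch is not the path's end: its energy stands 24.6 kcal/mol above the minimum at the product end of the path. This step shows a reaction energy in electronic energy between the minima at the two ends of the path at B3LYP-D3(BJ)/def2-SVP in the gas phase that comes to -50.2 kcal/mol.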